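Exam question: follow the step `CC(C)(C)[S@:6](=[O:3])[S:8][CH2:1]c1cccc(F)c1>>CC(C)(C)[S:6][OH:3].Fc1cccc([CH:1]=[S:8])c1` from the reactant end of its path to the product end, and state how high the barrier is, where the transition state lies and how the bonds change relative to one another.

H1-O3 forms, H1-C1 breaks and S8-S6 breaks. As drawn, C1-S8 rises to a double bond and S6-O3 drops to a single bond. These changes can be read off the reactant `CC(C)(C)[S@:6](=[O:3])[S:8][CH2:1]c1cccc(F)c1`. There C1 is a methylene carbon that carries H1, S8 and a benzene ring with a fluorine meta to C1. S8 is joined to S6, and S6 carries the tert-butyl group and O3, drawn with a double bond. The bonds of the benzene ring and of the tert-butyl group stay as drawn on both sides. The chain from C1 through S8 and S6 to O3 holds three bonds, and H1 has to pass from one end of it to the other. At the transition state these reacting atoms form a ring of five atoms. The products are `CC(C)(C)[S:6][OH:3]`, with the former H1 on O3, and `Fc1cccc([CH:1]=[S:8])c1`, with C1 and S8 joined by a double bond. As drawn, from left to right, this step is a syn elimination of a thiosulfinate over five centres, giving a thiocarbonyl compound and a sulfenic acid.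

Still open are the height of the barrier, the place of the transition state and the relative timing of the bond changes. Throughout, unless something else is named, barriers are counted from the minimum at the reactant end of the path and given in electronic energy, in the gas phase, at B3LYP-D3(BJ)/def2-SVP. Bond orders are Wiberg bond orders in the IAO basis.

For H1 between C1 and O3, and for S8-S6, once 25% of the stretch of the path in which the bonds change lies behind, the electronic energy at B3LYP-D3(BJ)/def2-SVP in the gas phase has come to 8.0 kcal/mol above the minimum at the reactant end of the path; H1-O3 measures 1.63 Å (bond order 0.13), H1-C1 measures 1.13 Å (0.78), S8-S6 measures 2.47 Å (0.62).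

How high is the barrier? The calculation gives a 14.7 kcal/mol barrier in electronic energy above the minimum at the reactant end of the path at B3LYP-D3(BJ)/def2-SVP in the gas phase. Beside it stands a 24.4 kcal/mol barrier in electronic energy above the minimum at the reactant end of the path at ωB97M-V/def2-TZVP//B3LYP-D3(BJ)/def2-SVP in the gas phase.

Where does the transition state lie? The transition state comes at 45% of the stretch of the path in which the bonds change. How far have the bond changes come there? Judged by how far the bond changes have come at the transition state, 52% on average (under 40% early, over 60% late), the transition state is central; the per cent of the stretch says where it lies on the way, which is another measure.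

Which of H1-C1 and H1-O3 has come further at the transition state? H1-C1 and H1-O3 are about equally far along at the transition state. And do H1-C1 and H1-O3 change together or one after the other? Along the path H1-C1 and H1-O3 change together. Where do the three drawn bonds reach their midpoints? H1-O3 is half changed at 44% of the stretch of the path in which the bonds change; H1-C1 is half changed at 44% of that stretch; S8-S6 is half changed at 46% of that stretch.

For H1-O3, H1-C1 and S8-S6 on the way beyond the transition state, once 98% of the stretch of the path in which the bonds change lies behind, the electronic energy at B3LYP-D3(BJ)/def2-SVP in the gas phase has come to 6.8 kcal/mol above the minimum at the reactant end of the path; H1-O3 measures 0.99 Å (bond order 0.79), H1-C1 measures 2.00 Å (0.07), S8-S6 measures 2.83 Å (0.18). The calculation puts the whole step at a reaction energy of 5.4 kcal/mol in electronic energy between the minima at the two ends of the path at B3LYP-D3(BJ)/def2-SVP in the gas phase. The def2-SVP basis is too small for the bonds of oxidised sulfur. On the same geometries the more reliable ωB97M-V/def2-TZVP gives this step a reaction energy of +15.3 kcal/mol.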